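`C[SiH:8](C)[C@@H:9]1[CH:4]=[CH:7][CH:5]=[C:6]1c1ccc(Br)cc1`

The bonds to settle are Si8-C9 and Si8-C4, and you read both off the reaction as drawn: `C[SiH:8](C)[C@@H:9]1[CH:4]=[CH:7][CH:5]=[C:6]1c1ccc(Br)cc1>>C[SiH:8](C)[C@H:4]1[CH:9]=[C:6](c2ccc(Br)cc2)[CH:5]=[CH:7]1`. As drawn, from left to right, this step is a [1,5]-sigmatropic shift of a silyl group around a cyclopentadiene ring.

What do you have to make, and what do you have to break? Si8-C4 forms and Si8-C9 breaks. That is one bond made and one bond broken, both at the silicon atom Si8.

What does the starting molecule look like? It has a five-membered carbon ring made up of C9, C4, C7, C5 and C6. C9 is its one saturated ring carbon: it carries one hydrogen and the dimethylsilyl group, attached through Si8, and it is bonded to C4 and to C6. The ring's two double bonds are C4-C7 and C5-C6, and the single bond C7-C5 joins them. C4, C7 and C5 each carry one hydrogen, and C6 carries the para-bromophenyl group.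

And the silicon atom itself? Si8 bears two methyl groups and one hydrogen, and it keeps all three through the step.

Where does the silyl group go? It goes to C4, the ring neighbour of C9. In the product C4 is the saturated ring carbon: it holds Si8 and one hydrogen, and it is bonded to C7 and to C9.

What happens to the double bonds of the ring? C9-C6 rises to a double bond, and C7-C5 rises to a double bond. C4-C7 drops to a single bond, and C5-C6 drops to a single bond. So the product again has a cyclopentadiene ring, now with its double bonds at C9-C6 and C7-C5.

What about the aryl group? It stays on C6 in both structures. In the reactant C6 is bonded directly to C9, the carbon that bears silicon, and its double bond goes to C5. In the product its double bond goes to C9, and C9 stands between C6 and C4, the carbon that now bears silicon. Both carbons that silicon joins or leaves, C9 and C4, carry one hydrogen each.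

At B3LYP-D3(BJ)/def2-SVP in the gas phase: electronic energies, counted from the minimum at the reactant end of the path; a bond's progress is the share made of its change in Wiberg bond order between the path's two ends. This step's barrier is 15.0 kcal/mol and its reaction energy +2.0 kcal/mol. The saddle point has Si8-C4 at 2.18 Å (bond order 0.40) and Si8-C9 at 2.19 Å (bond order 0.39). At the saddle point the two forming and breaking bonds have come 51% of their way on the mean; its class, 152 steps computed alike, has a median of 51%, with eight of ten from 49% to 54%: this step lies inside that span. Halved at the median of their reaction energies, +1.4 kcal/mol, these steps show a median of 50% at the saddle points of the half with the lower reaction energies and of 52% in the other half: in this class the bonds have come less far at the saddle points of the steps with the lower reaction energies; this step is of the half with the higher reaction energies. Three classes computed alike, in the order of their median reaction energies, each with that median and with the median of how far the bonds have come at its saddle points: 165 steps of the kind a Curtius rearrangement: -47.7 kcal/mol, 35%; 342 steps of the kind a [2+2] cycloaddition of a ketene with a carbonyl compound to a beta-lactone: -30.7 kcal/mol, 34%; this step's own class, 152 steps: +1.4 kcal/mol, 51%. In this step's class the bonds have come within 3 points of the class's median in eight of ten or more of the steps: so much to allow for on a next step of the class; less far the lower that next step's reaction energy. At the more reliable ωB97M-V/def2-TZVP the median reaction energy for the Curtius rearrangement would be about -56 kcal/mol in place of -47.7 kcal/mol.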